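Question: which bonds change in the step `COC[C:9](COC/[CH:6]=[CH:2]/[CH:3]=[CH2:4])=[CH2:5]>>COC[C@@:9]12COC[C@H:6]1[CH:2]=[CH:3][CH2:4][CH2:5]2`, and where does the step stand within its class? Answer: C9 carries a methoxymethyl group and is doubly bonded to C5, a methylene end. A further arm leaves C9, made of a methylene group, an ether oxygen and another methylene group, and it ends at C6. C6 bears one hydrogen and is doubly bonded to C2, C2 is singly bonded to C3, and C3 is doubly bonded to C4, the other methylene end. The reactant is the open-chain ether `[CH2:4]=[CH:3]/[CH:2]=[CH:6]/COC[C:9](=[CH2:5])COC`, and the product is the bicyclic ether `COC[C@:9]12[CH2:5][CH2:4][CH:3]=[CH:2][C@@H:6]1COC2`. The step drawn here, read from left to right, is an intramolecular Diels-Alder reaction. On the product side, C4-C5 and C6-C9 are new bonds. C2-C6, C3-C4 and C5-C9 each drop to a single bond, and C3-C2 rises to a double bond. The product holds a six-membered carbocycle with one double bond, fused to a five-membered ring that contains the ether oxygen. C9 now has four carbon neighbours: C5, C6, a methylene group of the five-membered ring and the methoxymethyl carbon. C6 carries one hydrogen and has three carbon neighbours: C2, C9 and the other methylene group of that ring. Electronic energies in the gas phase are used throughout; each reaction energy is taken between the reactant and the product, each at its lowest located minimum; one set of geometries, optimised at B3LYP-D3(BJ)/def2-SVP, serves both levels. At B3LYP-D3(BJ)/def2-SVP this step's reaction energy is -30.5 kcal/mol; at B3LYP-D3(BJ)/def2-TZVP it is -23.8 kcal/mol; that is a shift of +6.7 kcal/mol. For this class (360 counted steps), the shift has its median at +6.1 kcal/mol; +5.0 kcal/mol to +7.9 kcal/mol holds eight of ten; this step, one of those counted, lies inside that span. For a further step in this class, its reaction energy at B3LYP-D3(BJ)/def2-SVP plus 6.1 kcal/mol stands for the one at B3LYP-D3(BJ)/def2-TZVP, give or take 1.8 kcal/mol (how far that span reaches from its median); what the margin covers is the shift's spread among the counted steps, not the error of either level. Worked on this step, -30.5 kcal/mol plus 6.1 kcal/mol makes -24.4 kcal/mol, where B3LYP-D3(BJ)/def2-TZVP gives -23.8 kcal/mol, 0.6 kcal/mol away, inside the margin. This step's reaction energy is better taken from ωB97M-V/def2-TZVP, which on the same geometries gives -34.3 kcal/mol.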